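In `CC(C)[C:6](=[O:3])[C@@:4]([O-:8])([OH:9])[CH:1](F)F>>CC(C)[C@@:6]([O-:3])([C:4](=[O:8])[OH:9])[CH:1](F)F`, one bond has to be made, C1-C6, and one has to be broken, C4-C1. As drawn, from left to right, this step is a 1,2-shift of a carbon group in the hydroxide adduct of an aliphatic 1,2-diketone, the migration step of the benzilic acid rearrangement.

Read the left side of the arrow atom by atom. C4 carries four groups: the oxygen O8 with the negative charge, the hydroxyl oxygen O9, the carbonyl carbon C6, and C1. C1 bears two fluorines and one hydrogen. C6 is doubly bonded to O3 and also bears an isopropyl group.

Now the right side. C1 is bonded to C6, and C6 holds O3 with the negative charge. C4 has become the carbon of a carboxylic acid, with O8 as its carbonyl oxygen and O9 as its hydroxyl oxygen. As drawn, C6-O3 drops to a single bond and O8-C4 rises to a double bond. The atoms C4 and C6 stay bonded to each other on both sides of the arrow, the two fluorines stay on C1, and the isopropyl group stays on C6. The drawn stereocentre is C4 on the left and C6 on the right.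

In what follows, energies are given in electronic energy at B3LYP-D3(BJ)/ma-def2-SVP (with p functions on hydrogen) in a conductor-like polarizable continuum model of water and a barrier is counted from the minimum at the reactant end of the path, unless something else is named; the geometries were optimised in that medium too. Throughout, by bond order is meant the Wiberg bond order in the IAO basis.

The group around C1 has to pass from C4 to C6. Along the path the bonds change in one stage. Where on that path does the transition state lie? The transition state is reached at 37% of the stretch of the path in which the bonds change.

The atoms to look at there are C1, C4 and C6. What are the distances from C1 to its two carbon neighbours at that point, and what is the energy? Once 37% of the stretch of the path in which the bonds change lies behind, the electronic energy at B3LYP-D3(BJ)/ma-def2-SVP (with p functions on hydrogen) in a conductor-like polarizable continuum model of water has come to 19.8 kcal/mol above the minimum at the reactant end of the path; C1-C6 measures 2.27 Å (bond order 0.25), C4-C1 measures 2.18 Å (0.29).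

How high is the barrier of the step? The calculation gives a barrier of 19.8 kcal/mol at B3LYP-D3(BJ)/ma-def2-SVP (with p functions on hydrogen) in a conductor-like polarizable continuum model of water, in electronic energy, above the minimum at the reactant end of the path. Beside it stands a barrier of 23.5 kcal/mol at ωB97M-V/def2-TZVP//B3LYP-D3(BJ)/ma-def2-SVP (with p functions on hydrogen) in a conductor-like polarizable continuum model of water, in electronic energy, above the minimum at the reactant end of the path.

How far through their change in bond order do C1-C6 and C4-C1 stand at the transition state? At the transition state the two forming and breaking bonds stand, on average, at 47% of their change in bond order; under 40% counts as early and over 60% as late, so it is central; the per cent of the stretch measures something else, the place on the way.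

Look again at C1, C4 and C6. Once 97% of the stretch of the path in which the bonds change lies behind, the electronic energy at B3LYP-D3(BJ)/ma-def2-SVP (with p functions on hydrogen) in a conductor-like polarizable continuum model of water has come to 2.7 kcal/mol above the minimum at the reactant end of the path; C1-C6 measures 1.67 Å (bond order 0.82), C4-C1 measures 2.41 Å (0.02).

From the point at 97% of that stretch the energy has 9.3 kcal/mol yet to fall to the minimum at the product end of the path. For the step as a whole, the calculation finds a -6.6 kcal/mol reaction energy at B3LYP-D3(BJ)/ma-def2-SVP (with p functions on hydrogen) in a conductor-like polarizable continuum model of water, in electronic energy, between the minima at the two ends of the path.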